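Could you walk me through this sulfone ring: what stands on each side of the arrow, and which bonds change?

Start at the drawing, `O=[S:3]1(=O)[CH2:8][C:5](c2ccccc2F)=[C:7](C(F)(F)F)[CH2:9]1>>O=[S:3]=O.Fc1ccccc1[C:5](=[CH2:8])[C:7](C(F)(F)F)=[CH2:9]`, where the two methylene carbons C8 and C9 sit directly on the sulfonyl sulfur S3, and the ring alkene next to them carries an ortho-fluorophenyl group on C5 and a trifluoromethyl group on C7. As drawn, from left to right, this step is a cheletropic loss of sulfur dioxide from a 3-sulfolene to a diene.

On the left stands one neutral molecule, `O=[S:3]1(=O)[CH2:8][C:5](c2ccccc2F)=[C:7](C(F)(F)F)[CH2:9]1`, a five-membered ring. On the right stand two molecules: sulfur dioxide, `O=[S:3]=O`, made of S3 and its two oxygen atoms, and the open-chain diene `[CH2:8]=[C:5]([C:7](=[CH2:9])C(F)(F)F)c1ccccc1F`, a chain of four carbons running C8, C5, C7, C9. Two bonds break, C8-S3 and C9-S3, and with them the ring is gone. C8 lies on the aryl side of the ring and C9 on the trifluoromethyl side, so these two carbon-sulfur bonds are unlike as drawn. No new bond joins atoms that were apart on the left: every pair bonded on the right was already bonded in the ring. The change among the carbons is one of order. C8-C5 rises to a double bond, C7-C9 rises to a double bond, and C5-C7, the double bond of the ring, drops to a single bond. The ends of the diene are the methylene carbons C8 and C9, and its inner carbons are C5 and C7, which bear the two substituents.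

The class is one in which one molecule becomes two; geometries, harmonic frequencies and energies are all computed at B3LYP-D3(BJ)/def2-SVP in the gas phase; for both reaction energies the reactant side's energy is taken off the product side's: a difference between the separate, relaxed molecules of the two sides. The electronic reaction energy of this step, 8.8 kcal/mol, becomes 5.5 kcal/mol with zero-point energy: the correction amounts to -3.3 kcal/mol. Zero-point energy is what vibrations hold even at absolute zero; two molecules made from one have fewer vibrations together than the one had. Class aside, over 8,144 computed steps in which one molecule becomes two, none larger than 24 non-hydrogen atoms, the corrections centre on a median of -3.8 kcal/mol, with four in five between -5.0 kcal/mol and -2.4 kcal/mol; a step of an unknown class can go by this: take 3.8 kcal/mol off its electronic reaction energy, give or take 1.4 kcal/mol. For the 493 steps counted in this class alone the correction has a median of -3.5 kcal/mol and spans -3.8 kcal/mol to -3.2 kcal/mol in four cases of five; this step's own correction lies inside that range. For a further step of the class: take 3.5 kcal/mol off its electronic reaction energy to obtain the one with zero-point energy; margin 0.3 kcal/mol (how far that range reaches from its median); a margin here is on the correction alone, not on the reaction energy's own accuracy. On this step, by the count of molecules alone, 8.8 kcal/mol less 3.8 kcal/mol gives 5.0 kcal/mol, 0.5 kcal/mol from the computed 5.5 kcal/mol: inside the count's margin of 1.4 kcal/mol. By the class's rule the estimate is 8.8 kcal/mol less 3.5 kcal/mol, or 5.3 kcal/mol: a gap of 0.2 kcal/mol to the computed 5.5 kcal/mol, inside that rule's margin of 0.3 kcal/mol; the nearer estimate is the class's. On the same geometries the more reliable ωB97M-V/def2-TZVP gives this step an electronic reaction energy of +17.1 kcal/mol.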